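Faced with `CCC[C:1]([CH:5]=[CH2:4])=[CH2:6].N#C[C:3]#[CH:2]>>CCC[C:1]1=[CH:5][CH2:4][C:3](C#N)=[CH:2][CH2:6]1`, the forecaster thought that the cyano group should lower the empty orbital of the alkyne and that the propyl group should raise the filled orbital of the diene. The step drawn here, read from left to right, is a Diels-Alder reaction with an alkyne as the dienophile. Partner A is `[CH2:4]=[CH:5][C:1](=[CH2:6])CCC`, which bears C1, C4, C5 and C6, and partner B is `[CH:2]#[C:3]C#N`, which bears C2 and C3. Two bonds form, C4-C3 and C6-C2, and they close a ring of six carbons. In the product, C5-C1 and C3-C2 are the two double bonds of that ring, with the propyl group on C1 and the cyano group on C3.

What could someone holding only these drawings say about the new bonds? The forecaster reasoned that an unsymmetrical alkyne should not form its two bonds to the same extent. It reasoned that C2 should hold the larger share of the empty orbital of the alkyne. It expected C6-C2 to be shorter and further along than C4-C3. It judged that a single activating substituent should leave the difference between the two bonds moderate.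

How high should the barrier be? The forecaster reasoned that an alkyne should react somewhat more slowly than a comparable alkene. It argued that two molecules becoming one should add to the electronic barrier in free energy. And where on the path should the saddle point lie? The forecaster concluded that it should be early, since the reaction should be strongly exergonic and the bonds should still be far from their final lengths.

The thing to establish at the outset is whether a saddle point joins the two sides at all. The optimised structure has a single imaginary frequency of 426i cm-1. Which distances does that structure hold? The calculation places C6-C2 at 2.11 Å at the transition state. The forecast of 2.18 Å for C6-C2 turned out 0.07 Å too long, which counts as a hit. The other new bond stands at C4-C3 at 2.56 Å. The forecast of 2.32 Å for C4-C3 turned out 0.24 Å too short. A distance needs its end point. The path arrives at C6-C2 at 1.50 Å at the product end of the path and C4-C3 at 1.51 Å.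

Distance is one measure, and a sceptic wants a second. The bond orders are of Wiberg's kind, in the IAO basis and the charges are IAO charges, at B3LYP-D3(BJ)/def2-SVP. The saddle point carries a bond order of 0.39 for C6-C2 at the transition state and a bond order of 0.18 for C4-C3. What of the bonds that must give way? The same structure has a bond order of 2.38 for C3-C2, a bond order of 1.67 for C4-C5 and a bond order of 1.48 for C1-C6. The bond at the centre of the diene, C5-C1, shows a bond order of 1.27 for C5-C1. Which motion carries the system across? In the imaginary mode, C6-C2 makes up 67% of the stretching of the two forming bonds in the imaginary mode, while C4-C3 makes up 33% of the stretching of the two forming bonds in the imaginary mode.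

How far along does all this put the forming bonds? C6-C2 has covered 37% of the way to its product bond order at the transition state, and C4-C3 has covered 18% of the way to its product bond order. On average the two forming bonds stand at 28% of their change in bond order. The blind forecast that the transition state would be early holds: the saddle point is early. Does anything interrupt the way from one side to the other? The path has a single stage.

That leaves the cost, and the question of what has to be paid for. The setting, unless another is named: free energy (low modes after Grimme, 1 M), ωB97M-V/def2-TZVP//B3LYP-D3(BJ)/def2-SVP, the gas phase, with a barrier measured from the separated molecules. The overall balance of the step is a -54.6 kcal/mol reaction energy in free energy (low modes after Grimme, 1 M) between the separate, relaxed molecules of the two sides at ωB97M-V/def2-TZVP//B3LYP-D3(BJ)/def2-SVP in the gas phase. Bending the molecules into place has its price, and the calculation assigns an electronic distortion energy of partner A of 14.5 kcal/mol at B3LYP-D3(BJ)/def2-SVP in the gas phase. The alkyne needs an electronic distortion energy of partner B of 11.2 kcal/mol at B3LYP-D3(BJ)/def2-SVP in the gas phase. Against these stands an electronic interaction energy of -13.6 kcal/mol between the two distorted partners at the transition state at B3LYP-D3(BJ)/def2-SVP in the gas phase. The electronic profile comes next, with a barrier that comes to 12.2 kcal/mol in electronic energy above the separated molecules at B3LYP-D3(BJ)/def2-SVP in the gas phase. The figure that all of this has been leading to, in free energy, is a barrier that comes to 29.0 kcal/mol in free energy (low modes after Grimme, 1 M) above the separated molecules at ωB97M-V/def2-TZVP//B3LYP-D3(BJ)/def2-SVP in the gas phase. The blind forecast of 25.0 kcal/mol for the barrier in free energy (low modes after Grimme, 1 M) above the separated molecules at ωB97M-V/def2-TZVP//B3LYP-D3(BJ)/def2-SVP in the gas phase turned out 4.0 kcal/mol too low.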